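Note to self: one step, four levels. In `C[CH2:4][OH:8]`, C4 carries a methyl group, H4, a second hydrogen and O8, and H8 sits on O8. In `CC(C)OC[CH:7]=[O:3]`, C7 is an aldehyde carbon: it has a double bond to O3, one hydrogen of its own and a methylene group. That methylene is joined to an ether oxygen, and the ether oxygen bears an isopropyl group. Neither molecule contains a ring.

The whole step as drawn: `C[CH2:4][OH:8].CC(C)OC[CH:7]=[O:3]>>C[CH:4]=[O:8].CC(C)OC[CH2:7][OH:3]`.

Reading across the arrow, H4-C4 breaks and O8-H8 breaks, while H4-C7 forms and H8-O3 forms. That makes two bonds formed and two broken. Both hydrogens leave the same molecule and both land on the other one: H4 passes from carbon to carbon, H8 from oxygen to oxygen. C4-O8 rises to a double bond, which leaves `C[CH:4]=[O:8]` on the right. C7-O3 drops to a single bond, which leaves `CC(C)OC[CH2:7][OH:3]`. The methyl group on C4 and the isopropyl ether chain on C7 are drawn unchanged on both sides.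

As drawn, from left to right, this step is an uncatalysed transfer of two hydrogens from an alcohol to a carbonyl group.

The saddle point and the minima on both sides were optimised at B3LYP-D3(BJ)/def2-SVP, and each other level here is a single point on those geometries. What is open: how high is the barrier at each level, and how far apart are the levels on this one saddle point? What energy separates the two sides of the arrow?

For all that comes now, unless the sentence names something else, read every energy as electronic energy at B3LYP-D3(BJ)/def2-SVP in the gas phase and every barrier as measured from the separated molecules.

Shifts before barriers. With the basis set changed alone, going from B3LYP-D3(BJ)/def2-SVP to B3LYP-D3(BJ)/def2-TZVP//B3LYP-D3(BJ)/def2-SVP, in electronic energy in the gas phase, raises the barrier, counted from the separated molecules, by 5.0 kcal/mol. With functional and basis set both changed, going from B3LYP-D3(BJ)/def2-SVP to M06-2X/6-31G(d)//B3LYP-D3(BJ)/def2-SVP, in electronic energy in the gas phase, raises the barrier, counted from the separated molecules, by 6.8 kcal/mol. For the remaining single point, again with both changed, going from B3LYP-D3(BJ)/def2-SVP to M06-2X/6-311+G(d,p)//B3LYP-D3(BJ)/def2-SVP, in electronic energy in the gas phase, raises the barrier, counted from the separated molecules, by 8.0 kcal/mol.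

Now the barriers themselves, in that order of levels, starting from the level of the geometry. The calculation finds a barrier of 16.9 kcal/mol at B3LYP-D3(BJ)/def2-SVP in the gas phase, in electronic energy, above the separated molecules. The first single point yields a barrier of 21.9 kcal/mol at B3LYP-D3(BJ)/def2-TZVP//B3LYP-D3(BJ)/def2-SVP in the gas phase, in electronic energy, above the separated molecules. Next in line stands a barrier of 23.7 kcal/mol at M06-2X/6-31G(d)//B3LYP-D3(BJ)/def2-SVP in the gas phase, in electronic energy, above the separated molecules. The remaining single point yields a barrier of 24.9 kcal/mol at M06-2X/6-311+G(d,p)//B3LYP-D3(BJ)/def2-SVP in the gas phase, in electronic energy, above the separated molecules.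

Now the two ends of the step, with the levels taken in the same order. The optimised minima have a reaction energy of -5.1 kcal/mol at B3LYP-D3(BJ)/def2-SVP in the gas phase, in electronic energy, between the separate, relaxed molecules of the two sides. Next comes a reaction energy of -4.6 kcal/mol at B3LYP-D3(BJ)/def2-TZVP//B3LYP-D3(BJ)/def2-SVP in the gas phase, in electronic energy, between the separate, relaxed molecules of the two sides. The third entry is a reaction energy of -5.1 kcal/mol at M06-2X/6-31G(d)//B3LYP-D3(BJ)/def2-SVP in the gas phase, in electronic energy, between the separate, relaxed molecules of the two sides. The fourth entry is a reaction energy of -5.1 kcal/mol at M06-2X/6-311+G(d,p)//B3LYP-D3(BJ)/def2-SVP in the gas phase, in electronic energy, between the separate, relaxed molecules of the two sides.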